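The question is how far along its path the saddle point of this step lies, and where that places the step among others of its class.

In the reaction as drawn, `C/[N:3]=[N+:9](\C)[N-:5]C.N#CC[CH:2]=[CH2:7]>>C[N:3]1[N:9](C)[N:5](C)[C@H:2](CC#N)[CH2:7]1`, a methyl group sits on each of the three nitrogens N3, N9 and N5, and a cyanomethyl group sits on C2, while C7 is a methylene end with no substituent. The cyano group stands one carbon away from C2: its carbon is joined to a methylene carbon, and that methylene carbon is joined to C2.

The step drawn here, read from left to right, is a 1,3-dipolar cycloaddition of an azimine to an alkene.

The azimine `C/[N:3]=[N+:9](\C)[N-:5]C` is an open chain of three nitrogens. N3 is joined to N9 by a double bond and N9 to N5 by a single bond; N9 carries the formal positive charge and N5 the formal negative charge. The alkene `[CH2:7]=[CH:2]CC#N` has its double bond between C2 and C7, and its cyano group is outside the list of bonds that change.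

Two bonds form. N3-C7 joins the nitrogen with the double bond to the methylene end of the alkene, and N5-C2 joins the negatively charged nitrogen to the alkene carbon that bears the cyanomethyl group. The two ends of the nitrogen chain are thereby attached to the two ends of the alkene. N3-N9 drops to a single bond, and C7-C2 drops to a single bond. N9-N5 is drawn as a single bond on both sides of the arrow. No bond breaks as drawn.

The product `C[N:3]1[CH2:7][C@@H:2](CC#N)[N:5](C)[N:9]1C` has a saturated ring of five atoms, three nitrogens and two carbons, in the order N3, N9, N5, C2, C7. It is uncharged as drawn, and each nitrogen keeps its methyl group. C2 bears the cyanomethyl group, a hydrogen, N5 and C7, and is drawn as a stereocentre.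

At the saddle point the reacting atoms N3, N9, N5, C2 and C7 form a ring of five atoms, and the arrangement is exo.

Counted from the complex of the two partners, the energies are electronic, at B3LYP-D3(BJ)/def2-SVP in the gas phase; how far a bond has come is measured by the share made of its change in Wiberg bond order from end to end of the path. 12.3 kcal/mol up to the saddle point, -28.2 kcal/mol from end to end of the path. The saddle point in numbers: N3-C7 2.08 Å (bond order 0.41) and N5-C2 2.15 Å (bond order 0.38). 40%: so far, on the mean, the two forming bonds have come at the saddle point; over 212 steps of the class, computed alike, the median is 38%, and the middle eight tenths run from 34% to 42%: this step lies inside that span. Of these steps the half with a reaction energy of -29.1 kcal/mol or under has its saddle points at a median of 37%, the other half at 39%: in this class the bonds have come less far at the saddle points of the more downhill steps; this step is of the less downhill half. Three classes computed alike, in the order of their median reaction energies, each with that median and with the median of how far the bonds have come at its saddle points: a 1,5-electrocyclisation of an N-vinyl nitrile imine, 103 steps: -39.9 kcal/mol, 26%; this step's class, 212 steps: -29.1 kcal/mol, 38%; an electrocyclic ring opening of a cyclobutenone to a vinylketene, 701 steps: -1.1 kcal/mol, 59%. On a next step of this step's class allow for 4 points to either side of the class's median: eight of ten or more of its steps lie within that; less far the more downhill that next step is. At the more reliable ωB97M-V/def2-TZVP the median reaction energy for the 1,5-electrocyclisation of an N-vinyl nitrile imine would be about -51 kcal/mol in place of -39.9 kcal/mol.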